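At the reactant end of the path stands `C/[CH:5]=[CH:9]/[CH2:1][O:4]/[CH:2]=[CH:8]/C1OCCO1`, an ether in which O4 links two unsaturated arms. On one side O4 is bonded to the methylene carbon C1, which is followed by C9 and C5, drawn with a double bond between them; C5 carries a methyl group. On the other side O4 is bonded to C2, drawn with a double bond to C8, and C8 carries a five-membered ring holding two oxygen atoms. The chain C5, C9, C1, O4, C2, C8 therefore counts six atoms, and its two ends, C5 and C8, are unbonded in the reactant.

The product is `C[C@H:5]([CH:9]=[CH2:1])[C@@H:8](C1OCCO1)[CH:2]=[O:4]`. Comparison of the two drawings gives the bookkeeping. C8-C5 forms. O4-C1 breaks. C2-O4 rises to a double bond, which gives an aldehyde, and C1-C9 rises to a double bond, which gives a terminal vinyl group. C8-C2 drops to a single bond, and C9-C5 drops to a single bond. C5 and C8 both become stereocentres. In the transition state the reacting atoms form a ring of six atoms, and its shape is a boat.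

The drawings leave several things open. How long are the two sigma bonds at each end of the stretch in which the bonds change? Where in that stretch does the transition state lie? Which of C8-C5 and O4-C1 changes ahead of the other, or do they change together? How high is the barrier?

Two conventions are needed for the walk along the path. For the bonds, bond orders are Wiberg bond orders in the IAO basis. For the energies, what follows is electronic energy at B3LYP-D3(BJ)/def2-SVP in the gas phase wherever nothing else is named, with each barrier counted from the minimum at the reactant end of the path.

The place to look near the reactant end is the gap between the chain ends C5 and C8, set beside the ether link: at 3% of the stretch of the path in which the bonds change the electronic energy at B3LYP-D3(BJ)/def2-SVP in the gas phase is 15.5 kcal/mol above the minimum at the reactant end of the path, with C8-C5 at 2.73 Å (bond order 0.03), O4-C1 at 1.53 Å (0.84).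

Next comes the question of the summit. In the calculation, the transition state comes at 41% of the stretch of the path in which the bonds change. The height of that summit is a barrier in electronic energy above the minimum at the reactant end of the path at B3LYP-D3(BJ)/def2-SVP in the gas phase that comes to 29.4 kcal/mol. A single-point energy on the same geometry yields a barrier in electronic energy above the minimum at the reactant end of the path at ωB97M-V/def2-TZVP//B3LYP-D3(BJ)/def2-SVP in the gas phase that comes to 36.9 kcal/mol.

The same two distances are then to be read near the product end, where the new carbon-carbon link and the parted oxygen and methylene carbon tell the state of the molecule: at 98% of the stretch of the path in which the bonds change the electronic energy at B3LYP-D3(BJ)/def2-SVP in the gas phase is 5.7 kcal/mol above the minimum at the reactant end of the path, with C8-C5 at 1.72 Å (bond order 0.88), O4-C1 at 2.59 Å (0.01).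

What remains is the sequence of the two sigma bonds, which can be followed through the position at which each reaches the midpoint of its change. The computed bond orders show that O4-C1 is half changed at 30% of the stretch of the path in which the bonds change, while C8-C5 is half changed at 57% of that stretch. As for the sequence, along the path C8-C5 lags behind O4-C1.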